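One bond has to be made and one broken in `COC[C:7]([CH2:5][O:4][CH:2]=[CH2:6])=[CH2:9]>>COC[C:7](=[CH2:5])[CH2:9][CH2:6][CH:2]=[O:4]`: C6-C9 forms and O4-C5 breaks. C6 is the methylene end of the vinyl group on O4. C9 is the methylene end of the allyl part, the outer carbon of the double bond C7-C9.

How are these two ends joined in the reactant? Oxygen O4 is the link. It is bonded to C2 and to C5, so the open chain runs C6, C2, O4, C5, C7, C9, with a double bond at each end of it: C6-C2 and C7-C9. The reactant is an allyl vinyl ether, and C7 also bears a methoxymethyl group.

What happens to the rest of the chain? Each of its five bonds changes. C2-O4 rises to a double bond, and C6-C2 drops to a single bond. At the other end, C5-C7 rises to a double bond, and C7-C9 drops to a single bond. The drawn count of double bonds is two on each side of the reaction.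

Which product comes out? C2 now carries O4 as the oxygen of an aldehyde group. From C2 the carbon chain runs through C6 and C9 to C7. C7 carries C5 as a methylene group, and the methoxymethyl group stays on C7, with none of its bonds changing. Neither the reactant nor the product has a ring as drawn.

What shape do the reacting atoms take on the way across? At the saddle point C6, C2, O4, C5, C7 and C9 form a ring of six atoms, and its shape is a boat. C6-C9 and O4-C5 are two of the edges of that ring.

How high is the barrier of this step?

No structure was relaxed in a solvent: each number there rests on single points at the gas-phase geometries and is set against the gas phase; energies are electronic, at B3LYP-D3(BJ)/def2-SVP, the barrier counted from the minimum at the reactant end of the path; 0.5 kcal/mol or less counts as about the same. The calculation gives the step a barrier of 30.6 kcal/mol in the gas phase.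

In acetonitrile the conductor-like model lowers the barrier by 1.2 kcal/mol and SMD lowers it by 1.2 kcal/mol. In toluene the conductor-like model lowers the barrier by 0.7 kcal/mol and SMD lowers it by 0.9 kcal/mol. Between the two solvents in the conductor-like model the barrier differs by 0.5 kcal/mol, which counts as about the same.

By charge is meant the IAO charge. The labelled atoms are C2 and C6 of the vinyl group, O4 of the ether link, and C5, C7 and C9 of the allyl part; at them C6-C9 forms, O4-C5 breaks, C2-O4 and C5-C7 each rise to a double bond, and C6-C2 and C7-C9 each drop to a single bond. The labelled atoms bear 0.13 e more charge, whatever its sign, at the transition state than at the reactant end of the path. In every 100 of the 2,962 steps computed alike whose labelled atoms bear over 0.10 e more charge, signs aside, at the transition state, acetonitrile in the conductor-like model lowers the barrier in 71, raises it in 9 and leaves it about the same in 20: this step belongs to the 71 with the lower barrier; in SMD acetonitrile lowers this step's barrier.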